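Let us start with what the drawing tells us. One partner is `O=[C:9]=[CH:7]F`: C9 is the central carbon, doubly bonded to an oxygen on one side and to C7 on the other, and C7 carries a fluorine and a hydrogen. The other partner is `CCO[CH:3]=[CH2:4]`: C3 bears the ethoxy oxygen, and C4 is the unsubstituted methylene end. In the product `CCO[C@H:3]1[C@H:7](F)[C:9](=O)[CH2:4]1` these four carbons make a four-membered ring. Two new bonds are needed, C7-C3 and C9-C4. The bond C7-C9 drops to a single bond, and C4-C3 drops to a single bond as well.

What would we say from the structures alone? The forecaster reasoned that C9 should be the site that accepts electrons and that the ethoxy oxygen should push density onto C4. It therefore expected the link between those two carbons to be made ahead of the other one. The forecaster pictured positive character gathering at C3 next to the oxygen, and it pictured negative character shared between C7 and the carbonyl oxygen. The ring closure was expected to come on the far side of the summit, so the transition state should lie early. The forecaster expected a single summit, but it expected a path that divides into two stages. The forecaster thought that fluorine and ethoxy would both ease the reaction, and it committed to a barrier on that reasoning.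

Now we walk the path. Two conventions go on the board: bond orders are Wiberg bond orders in the IAO basis and charges are IAO charges, and unless something else is named, an energy here is an electronic energy at B3LYP-D3(BJ)/def2-SVP in the gas phase, and a barrier is counted from the complex of the two partners.

We begin at the reactant end and look at the two carbon-carbon gaps. In the calculation, 1% into the stretch of the path in which the bonds change, the electronic energy at B3LYP-D3(BJ)/def2-SVP in the gas phase stands at 2.4 kcal/mol above the complex of the two partners; C7-C3 is 2.91 Å long (bond order 0.02), C9-C4 is 2.52 Å long (0.10).

Where is the summit? The computed profile tops out with a 6.6 kcal/mol barrier in electronic energy above the complex of the two partners at B3LYP-D3(BJ)/def2-SVP in the gas phase. A single-point energy on the same geometries yields a 9.8 kcal/mol barrier in electronic energy above the complex of the two partners at ωB97M-V/def2-TZVP//B3LYP-D3(BJ)/def2-SVP in the gas phase. On the height, the blind forecast of 13.0 kcal/mol for the barrier in electronic energy above the complex of the two partners at B3LYP-D3(BJ)/def2-SVP in the gas phase came out 6.4 kcal/mol too high. As to where that summit sits, the blind forecast that the transition state would be early holds: judged by how far the bond changes have come, the transition state is early.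

Next we move past the summit to the middle of the stretch and look again at the same two gaps and at the energy. There, 50% into the stretch of the path in which the bonds change, the electronic energy at B3LYP-D3(BJ)/def2-SVP in the gas phase stands at 2.5 kcal/mol above the complex of the two partners; C7-C3 is 2.48 Å long (bond order 0.35), C9-C4 is 1.60 Å long (0.81).

How do the two new bonds stand relative to each other over the whole path? The blind forecast that C9-C4 would change before C7-C3 along the path holds: along the path C7-C3 lags behind C9-C4. That leaves the question of the profile's form beyond the summit. The forecast that the path would run in two stages does not hold: the path runs in one stage.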